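On the left of `CC(=O)OC[S@:1](=O)[O:4][C:8](C)(C)[C:9]#[CH:2]>>CC(=O)OC[S:1](=O)([CH:2]=[C:9]=[C:8](C)C)=[O:4]`, S1 carries an acetoxymethyl group and a doubly bonded oxygen and is drawn as a stereocentre; through O4 it is tied to C8, a tertiary carbon bearing two methyl groups and the alkyne carbon C9, whose triple bond runs to the terminal carbon C2 with its one hydrogen.

As drawn, from left to right, this step is a [2,3] rearrangement of a propargyl sulfinate to an allenyl sulfone.

The new bond is C2-S1, which joins the alkyne terminus to sulfur, and the carbon-oxygen bond C8-O4 breaks. O4-S1 rises to a double bond, and C9-C8 rises to a double bond. C2-C9, a triple bond in the reactant, is a double bond in the product. At the saddle point the reacting atoms form a ring of five atoms. What is new in the product is a sulfone at S1, with two doubly bonded oxygens, and an allene running through C2, C9 and C8: C2 now bears sulfur and one hydrogen, and C8 bears two methyl groups and a double bond to C9.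

Barriers from the reactant at its lowest located minimum, in electronic energy, in the gas phase, on geometries optimised at B3LYP-D3(BJ)/def2-SVP. This step's barrier is 31.3 kcal/mol at M06-2X/def2-TZVP and 29.4 kcal/mol at ωB97M-V/def2-TZVP: it moves by -1.9 kcal/mol. In its class 85 steps are computed alike, median move -2.7 kcal/mol; between -3.8 kcal/mol and -1.9 kcal/mol fall eight of ten moves: this step lies at the upper edge of that span. In eight of ten or more of these steps the class's median, added to the barrier at M06-2X/def2-TZVP, gave the barrier at ωB97M-V/def2-TZVP to within 1.1 kcal/mol: on a next step of the class computed alike allow for that much. Left as they are, this step's two barriers are 1.9 kcal/mol apart; adding the median gives 28.6 kcal/mol and leaves 0.8 kcal/mol: within the allowance. None of the 85 steps counted is this step.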